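`C/[C:6](O)=[C:3](/C)[CH:1](C)[OH:2]`

Student: If I swap the methyl group on C3 for an amino group, what does that do to the barrier of this hydroxyl shift?

Tutor: Look at the two drawings side by side. The methyl member is `C/[C:6](O)=[C:3](/C)[CH:1](C)[OH:2]>>C[C:6](O)([OH:2])/[C:3](C)=[CH:1]/C`, and the amino member is `C/[C:6](O)=[C:3](/N)[CH:1](C)[OH:2]>>C[C:6](O)([OH:2])/[C:3](N)=[CH:1]/C`. In each reactant, C1 bears a methyl group, a hydrogen and the hydroxyl oxygen O2. C6 bears a methyl group and a hydroxyl group of its own, and it is double-bonded to C3. In each product O2 sits on C6. C1-O2 breaks, C6-O2 forms, C6-C3 drops to a single bond, and C1-C3 rises to a double bond. The four reacting atoms make a ring of four at the saddle point. The varied group stands on C3, the one ring atom that is bonded to both carbon termini and is itself bonded to O2 in neither picture.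

A forecaster who saw only the structures pictured an allyl-type system over the three carbons at the saddle point. It reasoned that positive character would sit on the two terminal carbons, so a group on the middle carbon should gain nothing much there. The forecaster argued that the amino group would instead stabilise the reactant through conjugation with the double bond, and that this conjugation should be diminished at the saddle point. The methyl group was expected to change nothing much between the two pictures. The forecaster concluded that the methyl member should have the lower barrier, with the amino member expected to lie above it by some margin.

A word on conventions: what follows is electronic energy at B3LYP-D3/TZVP in the gas phase wherever nothing else is named, with each barrier counted from the reactant as the data set optimised it on its own. The energies are the RGD1 data set's own, at B3LYP-D3/TZVP; the set assigned each saddle point to its reaction with a trained classifier and reports no path followed from any of them at a DFT level; bond orders and charges are ours, at B3LYP-D3(BJ)/def2-SVP on the data set's geometries. For the pair the calculation gives this result: the barrier in electronic energy at B3LYP-D3/TZVP in the gas phase (above the reactant as the data set optimised it on its own) of the amino member lies 3.1 kcal/mol below that of the methyl member. On which member has which barrier: the blind forecast that the methyl member would have the lower barrier does not hold: the barrier in electronic energy at B3LYP-D3/TZVP in the gas phase (above the reactant as the data set optimised it on its own) for the methyl member, 50.4 kcal/mol, is higher than that for the amino member, 47.3 kcal/mol. On the size of the gap: the blind forecast of 3.0 kcal/mol for the gap by which the methyl member would lie below the other, both barriers taken in electronic energy at B3LYP-D3/TZVP in the gas phase (above the reactant as the data set optimised it on its own), came out 6.1 kcal/mol too large.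

Now the two saddle points; charges are IAO charges and bond orders are Wiberg bond orders in the IAO basis, at B3LYP-D3(BJ)/def2-SVP on the data set's geometries. The bond to ask about next is the breaking one, set against the forming one. In the calculation, at the transition state of the methyl member, C1-O2 is further along than C6-O2, and at the transition state of the amino member, C6-O2 is less advanced than C1-O2. On how evenly the bonds change, the synchronicity at the transition state of the amino member, 0.51, is smaller than that at the transition state of the methyl member, 0.60. The migrating oxygen comes next: the charge on O2 at the transition state of the amino member, -0.84 e, is more negative than that at the transition state of the methyl member, -0.81 e. For the carbon it was bonded to in the reactant, the charge on C1 at the transition state of the methyl member, 0.03 e, is more positive than that at the transition state of the amino member, 0.00 e. Beyond that, the two members are about the same in the mean share of their change in bond order that the two forming and breaking bonds have made and the charge on C6, all at the transition state, and the transition state is central in both members. Finally, comparing the two sides of each step, the calculation finds that the reaction energy in electronic energy at B3LYP-D3/TZVP in the gas phase (between the molecules of the two sides, each as the data set optimised it on its own) for the methyl member, -7.1 kcal/mol, and that for the amino member, -7.8 kcal/mol, are about the same.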